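`[Pd+:4]([c:2]1n(C)c2c(c1/C=C1\c3c(cc(C)c(OC)c3)NC1=O)cccc2)(<-[OH:1][B-:3](O)([c:6]1cccs1)O)<-[P:5](C(C)C)(C(C)C)C(C)C`

Next to palladium Pd4 sit the indolyl carbon C2, the phosphorus P5 and the hydroxyl oxygen O1 of the borate, and the step reads: `[Pd+:4]([c:2]1n(C)c2c(c1/C=C1\c3c(cc(C)c(OC)c3)NC1=O)cccc2)(<-[OH:1][B-:3](O)([c:6]1cccs1)O)<-[P:5](C(C)C)(C(C)C)C(C)C>>[Pd:4](<-[OH:1][B:3](O)O)([c:2]1c(c2c(n1C)cccc2)/C=C1\c2cc(OC)c(C)cc2NC1=O)(<-[P:5](C(C)C)(C(C)C)C(C)C)[c:6]1sccc1`. As drawn, the step is a transmetalation from boron to palladium. Boron B3 carries O1, two further hydroxyl groups and the thienyl carbon C6, and next to C2 the indole ring bears a carbon-carbon double bond to an oxindole with methyl and methoxy groups. The drawing leaves it out, but C6 bridges B3 and Pd4 from the start. P5 belongs to triisopropylphosphine. The neural network potential OrbMol v2 supplied coordinates and energies. C6 leaves B3 for Pd4. After the step B3 holds three hydroxyl groups, with O1 still on palladium. Only this step of the coupling was computed, starting from the bound boronate.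

The forecaster, with only the drawing in hand, reasoned that the electron-rich ipso carbon C6 already leaned into the open site opposite P5 on the cationic palladium, and that the closed ring through palladium, O1, boron and C6 had done much of the reorganisation. It judged the thienyl ring a good migrating group, the carbon-boron bond long and polarised and the cationic metal strongly electrophilic, and it therefore looked for a small barrier whose main cost was stretching that bond while the ring stayed strained. It placed the saddle point roughly central or slightly early, with the metal-carbon contact tightening and the carbon-boron bond stretching as boron moved from tetrahedral towards planar. For the end it pictured a neutral palladium diorganyl holding neutral boric acid through O1. In the gas phase, it reasoned, this removed the charge separation between cationic metal and anionic borate, and a full metal-carbon bond replaced a carbon-boron bond. Against this it set the thienyl group opposite the strongly donating phosphine and O1 as a weak donor opposite C2, and it still settled on a clearly downhill step.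

The calculation then tests each forecast in turn, geometry first. The potential mimics ωB97M-V with def2-TZVPD. At the transition state Pd4-C6 reads 2.13 Å; it is 2.31 Å before the step and 2.04 Å after the step. The guess for the forming bond at the transition state, 2.25 Å, proved 0.12 Å too long. C6-B3 is 1.66 Å before the step and 1.98 Å in the transition structure. On the breaking bond at the transition state the forecaster offered 1.85 Å, which is 0.13 Å too short. Around Pd4, C6 faces P5 and O1 faces C2 in the transition structure. B3-O1 is 1.54 Å before the step, 1.47 Å at the saddle point and 1.40 Å after the step. Pd4-O1 passes from 2.13 Å before the step to 2.17 Å at the transition state. Pd4-P5 is 2.28 Å before the step, 2.33 Å in the transition state and 2.38 Å after the step. Pd4-C2 passes from 1.97 Å through 1.96 Å in the transition structure to 1.96 Å. The angle C2-Pd4-C6 passes from 102° through 91° in the transition structure to 85°.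

Counting starts at the starting form, with gas-phase electronic energy. The step takes a climb of 7.5 kcal/mol to the saddle point. The barrier belongs to a single initial conformer. On the barrier the forecaster gave 8.0 kcal/mol, which is 0.5 kcal/mol too high. Counted from the start, the final form is 2.2 kcal/mol lower. The final form faces a return barrier of 9.7 kcal/mol. The guess for the end minus the start, -17.0 kcal/mol, ended up 14.8 kcal/mol too low.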